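Read as drawn, the reactant `CO[CH2:3][CH2:9][Se@@:1](C)=[O:2]` is an open chain with a methoxy group at one end and a selenium centre at the other. C3 carries the methoxy group, C9 and two hydrogens, one of them named H3. C9 is a methylene carbon joined to C3 and Se1. Se1 carries C9, a methyl group and O2, the oxygen drawn with a double bond to it, and the drawing specifies a configuration at Se1. No atom in the reactant or in either product is drawn with a formal charge. The whole step reads `CO[CH2:3][CH2:9][Se@@:1](C)=[O:2]>>CO[CH:3]=[CH2:9].C[Se:1][OH:2]`. The step drawn here, read from left to right, is a selenoxide syn elimination.

The drawn step splits one molecule into two. H3 passes from C3 to O2 within the reactant: the H3-C3 bond breaks and the H3-O2 bond forms. At the other carbon, the C9-Se1 bond breaks, and this separates the selenium fragment from the carbon chain. Two bonds break and one forms. The methoxy group takes no part in these changes as drawn, and neither does the methyl group on Se1. One product is `CO[CH:3]=[CH2:9]`, in which C3-C9 rises to a double bond and C3 still bears the methoxy group. The other is `C[Se:1][OH:2]`, in which Se1 bears its methyl group and O2, now drawn with a single bond, and O2 bears the former H3.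

Gas phase, electronic energies, barriers from the reactant at its lowest located minimum; the geometries come from B3LYP-D3(BJ)/def2-SVP. At B3LYP/def2-SVP this step's barrier is 20.3 kcal/mol, at B3LYP-D3(BJ)/def2-SVP 20.6 kcal/mol: a move by +0.3 kcal/mol. Over 35 steps of the class, computed alike, that change has a median of +0.6 kcal/mol; its middle eight tenths run from -0.1 kcal/mol to +0.9 kcal/mol: this step lies inside that span. In eight of ten or more of these steps the class's median, added to the barrier at B3LYP/def2-SVP, gave the barrier at B3LYP-D3(BJ)/def2-SVP to within 0.7 kcal/mol: on a next step of the class computed alike allow for that much. On this step itself 20.3 kcal/mol with the median added gives 20.9 kcal/mol, 0.3 kcal/mol from the 20.6 kcal/mol at B3LYP-D3(BJ)/def2-SVP: within that allowance; taken as it is, the barrier at B3LYP/def2-SVP misses that at B3LYP-D3(BJ)/def2-SVP by 0.3 kcal/mol; this step is itself among the 35 steps counted. On the same geometries the more reliable ωB97M-V/def2-TZVP gives this step a barrier of 28.3 kcal/mol.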